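`C/[N:8]=[N+:4](\C)[N-:5]c1cccc(Cl)c1.C[C:9]#[CH:3]>>C[N:8]1[N:4](C)[N:5](c2cccc(Cl)c2)[CH:3]=[C:9]1C`

`C/[N:8]=[N+:4](\C)[N-:5]c1cccc(Cl)c1.FC(F)(F)[C:9]#[CH:3]>>C[N:8]1[N:4](C)[N:5](c2cccc(Cl)c2)[CH:3]=[C:9]1C(F)(F)F`

Each of the two reactions drawn here, read from left to right, is a 1,3-dipolar cycloaddition of an azimine to an alkyne.

The single change between the two structures stands on the alkyne: C9 carries a methyl group in the methyl member and a trifluoromethyl group in the trifluoromethyl member. Everything else is common to both reactions. The azimine is a chain of three nitrogen atoms, N8, N4 and N5. N8 bears a methyl group and is doubly bonded to N4; N4 bears a second methyl group and a formal positive charge; N5 bears a formal negative charge and a phenyl ring with a chlorine atom meta to N5. The alkyne is terminal: C3 carries a hydrogen atom and is triply bonded to C9. Two bonds form, N8-C9 and N5-C3, and as drawn no bond breaks. N8-N4 drops to a single bond, and C9-C3 is drawn as a double bond in the product. The changed group sits directly on C9, an atom that gains a bond, and C3, the atom next to it, gains the other. Each product is a neutral ring of five atoms, N8, N4, N5, C3 and C9, with no formal charges left. Methyl groups remain on N8 and N4, the chlorophenyl ring on N5, the hydrogen atom on C3, and the changed group on C9.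

One set of geometries, from B3LYP-D3(BJ)/def2-SVP, serves both levels; two barriers that lie 1.0 kcal/mol or less apart count as too close to call; both members' barriers are counted from the separated molecules; the kind of energy and the medium stay the same throughout: electronic energy, in the gas phase. For the methyl member the barrier at B3LYP-D3(BJ)/def2-SVP is 14.5 kcal/mol, for the trifluoromethyl member it is 6.9 kcal/mol; the trifluoromethyl member's is the lower by 7.6 kcal/mol. At B3LYP-D3(BJ)/def2-TZVP, the methyl member has a barrier of 18.2 kcal/mol and the trifluoromethyl member one of 11.7 kcal/mol; the gap is 6.5 kcal/mol, and the lower barrier is the trifluoromethyl member's. The methyl member's barrier moves by +3.7 kcal/mol from B3LYP-D3(BJ)/def2-SVP to B3LYP-D3(BJ)/def2-TZVP, the trifluoromethyl member's by +4.8 kcal/mol; the gap, the trifluoromethyl member's barrier less the methyl member's, goes from -7.6 kcal/mol to -6.5 kcal/mol: a move of 1.1 kcal/mol. For the 532 pairs counted in this class, which 359 reactions make up, the median size of a barrier's move is 5.1 kcal/mol, that of a gap's move 0.6 kcal/mol; 1.4 kcal/mol or less is the move of eight gaps in ten; counted over the 355 pairs whose gap is called at B3LYP-D3(BJ)/def2-SVP: the same order at B3LYP-D3(BJ)/def2-TZVP in 311, the other order in none, too close to call in 44; this pair is among those counted. Where a further pair of the class comes in, the gap at B3LYP-D3(BJ)/def2-TZVP is estimated as the gap at B3LYP-D3(BJ)/def2-SVP, plus or minus 1.4 kcal/mol in eight cases of ten; against a gap's 0.6 kcal/mol, a barrier's own median move is 5.1 kcal/mol: twice as much or more; these numbers leave aside how near either level comes to the truth. Worked on this pair: a move of 1.1 kcal/mol, within the allowance of 1.4 kcal/mol; the order of the two holds, with the trifluoromethyl member the lower at B3LYP-D3(BJ)/def2-SVP as at B3LYP-D3(BJ)/def2-TZVP.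

How often such an estimate holds was counted on some computed cases of the class; for further cases it may hold less often.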